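The reaction as drawn carries a methyl group at each end of its chain: `C/[N:1]=[CH:8]/[CH:7]=[CH:3]\[CH3:5]>>C[NH:1]/[CH:8]=[CH:7]\[CH:3]=[CH2:5]`. As drawn, from left to right, this step is a [1,5] sigmatropic shift of hydrogen from a methyl group, cis to the imine carbon and facing the lone pair of nitrogen, to the nitrogen of a 1-azadiene, giving a dienamine. The reactant is an open chain of five heavy atoms, N1, C8, C7, C3 and C5, with an imine at one end. N1 bears its methyl group and is doubly bonded to C8, which bears one hydrogen. A single bond joins C8 to C7, and C7, also bearing one hydrogen, is doubly bonded to C3. C3 bears one hydrogen and the methyl carbon C5, and H5 is one of the three hydrogens on C5. In this step H5-C5 breaks and H5-N1 forms. C8-N1 drops to a single bond and C7-C8 rises to a double bond. C3-C7 drops to a single bond and C5-C3 rises to a double bond. In the product, N1 is an amine nitrogen bearing the former H5, and C5 is a methylene end with two hydrogens. Measured from the reactant at its lowest located minimum, the two barriers share one level, B3LYP-D3(BJ)/def2-SVP, which also gave geometries and harmonic frequencies; the gas counts as ideal, 1 atm, 298.15 K; in this class one molecule passes through the saddle point. A free energy of activation holds more than the electronic barrier: the changes in zero-point energy and thermal enthalpy, and the entropy change times minus the temperature. This step's barrier: 26.0 kcal/mol in electronic energy, 24.3 kcal/mol in free energy; the correction is -1.7 kcal/mol. Among 193 steps of this class the correction runs from -2.2 kcal/mol to -1.2 kcal/mol in four cases of five, with -1.8 kcal/mol as its median; the step told here lies inside that range. The class's lesson for a further step: electronic barrier less 1.8 kcal/mol for the barrier in free energy; a margin of 0.6 kcal/mol covered at least four in five counted steps. On this step the rule predicts 24.2 kcal/mol, the calculation finds 24.3 kcal/mol, 0.1 kcal/mol away, inside the margin.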